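Let us start with what is on the board, the step `Fc1cc[n:5][c:7]([N:4]=[N+:8]=[N-:2])c1>>Fc1cc[n:5]2[n:2][n:8][n:4][c:7]2c1`. The ring on the left is a pyridine ring of six atoms, with N5 as the ring nitrogen and C7 as its neighbour. C7 carries the azide chain, attached through N4. N8 stands in the middle of that chain with a formal positive charge, and N2 stands at its end with a formal negative charge. N5 carries no substituent. The one other group is a fluorine, on the ring carbon opposite N5, and a single ring carbon separates that position from C7.

On the right, N2 is bonded to N5, so a ring closes through N4, N8 and N2. The molecule on the right has two rings, one of five atoms and one of six, and they share a bond.

The step drawn here, read from left to right, is an azide-tetrazole ring closure.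

One convention goes on the board now: by bond order is meant the Wiberg bond order in the IAO basis, by charge the IAO charge. N5-N2 forms, and it is the one new bond in the drawing. Two further bonds change their order in the calculation: the computed bond order of C7-N4 goes up, and that of N8-N2 goes down. The bond we can watch along the way is N5-N2, through the distance between its two atoms and through its bond order.

So what do we want to know? How high does the path go between these two ends? Is there a resting place along it? Where, in the stretch in which the bonds change, does the transition state lie? And how do the two ends compare in energy?

We need our ground rules for the energies: barriers are counted from the minimum at the reactant end of the path; unless something else is named they are given in electronic energy, in the gas phase, at B3LYP-D3(BJ)/def2-SVP.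

Our eye goes to the gap between N5 and N2, the two atoms of the new bond, and to the energy that belongs with it. At 2% of the stretch of the path in which the bonds change the electronic energy at B3LYP-D3(BJ)/def2-SVP in the gas phase is 14.3 kcal/mol above the minimum at the reactant end of the path, with N5-N2 at 2.44 Å (bond order 0.09).

Now for the shape of the whole profile. Does anything interrupt it? The path has a single stage.

Next we go to the top of the climb. Where on the stretch do we find it? The transition state comes at 49% of the stretch of the path in which the bonds change, and judged by how far the bond changes have come, the transition state is early.

Here we look again at the same pair of atoms. At 49% of the stretch of the path in which the bonds change the electronic energy at B3LYP-D3(BJ)/def2-SVP in the gas phase is 21.1 kcal/mol above the minimum at the reactant end of the path, with N5-N2 at 1.97 Å (bond order 0.45).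

How high is that top, counted as a barrier? The step carries a barrier in electronic energy above the minimum at the reactant end of the path at B3LYP-D3(BJ)/def2-SVP in the gas phase that comes to 21.1 kcal/mol, and beside it stands a barrier in electronic energy above the minimum at the reactant end of the path at ωB97M-V/def2-TZVP//B3LYP-D3(BJ)/def2-SVP in the gas phase that comes to 20.4 kcal/mol.

Past the top, where does the new bond reach the midpoint of its change?

N5-N2 reaches half of its change at 60% of the stretch of the path in which the bonds change.

We turn once more to N5 and N2, and to the energy at that stage of the stretch. At 95% of the stretch of the path in which the bonds change the electronic energy at B3LYP-D3(BJ)/def2-SVP in the gas phase is 7.9 kcal/mol above the minimum at the reactant end of the path, with N5-N2 at 1.46 Å (bond order 1.06). At 95% of that stretch the path is not yet at its end: the energy there lies 4.9 kcal/mol above the minimum at the product end of the path. The calculation gives a 3.0 kcal/mol reaction energy in electronic energy between the minima at the two ends of the path at B3LYP-D3(BJ)/def2-SVP in the gas phase. With the geometries unchanged, a better level, ωB97M-V/def2-TZVP, gives this step a reaction energy of -2.6 kcal/mol. In electronic energy the step is therefore downhill, not uphill.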